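On the left of `[H]/N=[C-:5]/[CH:6]=[CH:8]\[N+:9](=[CH2:7])[CH3:1]>>[H]/N=[C:5](/[CH:6]=[CH:8]\[N:9]=[CH2:7])[CH3:1]`, the methyl group C1 sits on N9, the nitrogen with the formal positive charge. N9 also holds the methylene end C7 by a double bond and the chain carbon C8 by a single bond. The other reacting carbon, C5, bears the formal negative charge and has two neighbours: C6 and, by a double bond, a nitrogen that carries one hydrogen.

The steps of one class all share one pattern of changing bonds between the same elements; in this step a carbon-carbon bond forms and a carbon-nitrogen bond breaks; the members are steps that start from one molecule, taken from a public data set and computed anew. For the class it counts which bonds change and which of them share an atom, nothing else in the molecule; no member has more than 10 non-hydrogen atoms.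

What kind of molecule is the reactant? It counts seven non-hydrogen atoms, five carbons and two nitrogens, and its two formal charges cancel, so it is neutral overall.

What links the two charged atoms? A chain of two carbons, C6 and C8, each with one hydrogen and joined to each other by a double bond. C6 is bound to C5, and C8 is bound to N9.

Which bonds change as drawn? The methyl carbon C1 is the atom they share: C1-N9 breaks, and the new bond C1-C5 forms.

What is new in the product `[H]/N=[C:5]([CH3:1])/[CH:6]=[CH:8]\[N:9]=[CH2:7]`? The formal charges are gone. C5 now bears the methyl group, the hydrogen-carrying nitrogen and C6, and N9 now bears C7 and C8 alone.

B3LYP-D3(BJ)/def2-SVP for energies, geometries and harmonic frequencies alike, an ideal gas at 298.15 K and 1 atm; in this class one molecule passes through the saddle point, and barriers count from the minimum at the reactant end of the path. A Gibbs free energy of activation adds to the electronic barrier the changes in zero-point energy, thermal enthalpy and, times minus the temperature, entropy.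

This step's barrier goes from 38.6 kcal/mol in electronic energy to 37.2 kcal/mol in free energy: by -1.4 kcal/mol. 135 steps of the class are counted: their median correction is -1.6 kcal/mol, and four of five run from -3.1 kcal/mol to -0.2 kcal/mol; this step's correction lies inside that range.

On a further step of the class take 1.6 kcal/mol off the electronic barrier and keep a margin of 1.5 kcal/mol: that held in at least four of five counted steps. The rule's answer for this step is 37.0 kcal/mol, the calculated barrier 37.2 kcal/mol; they part by 0.2 kcal/mol: inside the margin.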